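Let us begin with what the forecaster has in front of it and what it lacks. It has the structures, the bonds that change, the level and the medium, and it knows that the path in question runs through a boat. It has no energy, no distance and no bond order from the calculation. We put the step on the board: `CO[C:8]([O:4][C@@H:1](c1ccc(Br)cc1)[CH:6]=[CH2:7])=[CH2:2]>>CO[C:8](=[O:4])[CH2:2][CH2:7]/[CH:6]=[CH:1]/c1ccc(Br)cc1`. The step drawn here, read from left to right, is a Claisen-type [3,3]-sigmatropic rearrangement of an allyl vinyl or allyl aryl ether, sulfide or amine.

Now we read the drawing together. C8 carries a methoxy group, O4, and the methylene end C2 by a double bond. O4 is joined to C1, and C1 carries the bromophenyl group and the vinyl group made of C6 and C7. The atoms C2, C8, O4, C1, C6 and C7 make up the ring of six reacting atoms, and its two open ends, C2 and C7, are both methylene carbons. C2-C7 is the new bond, and O4-C1 breaks. C8-O4 rises to a double bond and C1-C6 rises to a double bond, while C2-C8 drops to a single bond and C6-C7 drops to a single bond. At the saddle point these six atoms lie roughly as in the boat form of cyclohexane.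

From here on we follow the forecaster. The forecaster reasoned that the second alkoxy group on C8 would make C2 electron-rich and would push the bond-breaking side forward. It expected the bromophenyl group on C1 to stabilise positive or radical character building there during the stretch of O4-C1. Both effects should favour a transition state with the carbon-oxygen bond well stretched and the new carbon-carbon bond still long. The forecaster concluded with one distance for each of the two bonds. The forecaster judged the transition state central, because bond breaking should run ahead of bond making and the aryl-conjugated alkene should be only partly formed. For the energy, the forecaster argued that the group on C8 and the benzylic carbon should ease the barrier. It expected the boat to pay for eclipsing between the two terminal methylene groups and for a poorer orbital alignment than a chair would have. The forecaster concluded that these opposing effects would fix the height of the barrier.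

Now we turn to the calculation, and we begin with the bond that breaks. The path starts from O4-C1 at 1.45 Å at the reactant end of the path, and the optimised saddle point has O4-C1 at 1.88 Å at the transition state. The forecast of 2.05 Å for O4-C1 came out 0.17 Å too long.

Across the ring lies the new bond. The finished bond stands as C2-C7 at 1.54 Å at the product end of the path, and the saddle point has C2-C7 at 2.79 Å at the transition state. The forecast of 2.45 Å for C2-C7 came out 0.34 Å too short.

We go from distances to bonding, with a note for the board: the bond orders are of Wiberg's kind, in the IAO basis and the charges are IAO charges. How much of the change has happened at the saddle point? The bond that breaks shows a bond order of 0.46 for O4-C1 at the transition state, and the new bond shows a bond order of 0.15 for C2-C7. The pair on the way to double bonds has a bond order of 1.28 for C8-O4 and a bond order of 1.23 for C1-C6. The pair on the way to single bonds has a bond order of 1.55 for C2-C8 and a bond order of 1.72 for C6-C7. O4-C1 stands at 48% of its change in bond order, and C2-C7 stands at 15% of its change in bond order. The two forming and breaking bonds have made 31% of their change in bond order on average. The blind forecast that the transition state would be central does not hold: the saddle point is early. As for the course of the path, along the path O4-C1 changes before C2-C7, and along the path the bonds change in one stage.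

That leaves the energies, and we agree on a convention for them: unless the sentence names something else, read every energy as electronic energy at B3LYP-D3(BJ)/def2-SVP in the gas phase and every barrier as measured from the reactant at its lowest located minimum. The whole step comes to a reaction energy of -39.0 kcal/mol at B3LYP-D3(BJ)/def2-SVP in the gas phase, in electronic energy, between the reactant and the product, each at its lowest located minimum. For the climb, our board collects a barrier of 20.6 kcal/mol at PBE0-D3(BJ)/def2-TZVP//B3LYP-D3(BJ)/def2-SVP in the gas phase, in electronic energy, above the reactant at its lowest located minimum. Beside it we write a barrier of 24.9 kcal/mol at ωB97M-V/def2-TZVP//B3LYP-D3(BJ)/def2-SVP in the gas phase, in electronic energy, above the reactant at its lowest located minimum. Next to that comes a barrier of 25.9 kcal/mol at ωB97X-D/def2-SVP//B3LYP-D3(BJ)/def2-SVP in the gas phase, in electronic energy, above the reactant at its lowest located minimum. Last on the board stands a barrier of 18.8 kcal/mol at B3LYP-D3(BJ)/def2-SVP in the gas phase, in electronic energy, above the reactant at its lowest located minimum. The blind forecast of 26.0 kcal/mol for the barrier in electronic energy above the reactant at its lowest located minimum at B3LYP-D3(BJ)/def2-SVP in the gas phase came out 7.2 kcal/mol too high.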